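What the forecaster had to work from was the pair of drawn structures, the list of bonds that change, and the level and medium of the calculation; energies, lengths and bond orders were hidden from it. The reaction itself can be read from the drawing: `C=C[C:6]#[N+:8][O-:2].O=C[C:3](Cl)=[CH2:5]>>C=C[C:6]1=[N:8][O:2][CH2:5][C@@:3]1(Cl)C=O`. In naming the two molecules, partner A is `C=C[C:6]#[N+:8][O-:2]`, which bears O2, C6 and N8, and partner B is `[CH2:5]=[C:3](Cl)C=O`, which bears C3 and C5. As drawn, C6-C3 forms and O2-C5 forms, and a ring of five atoms closes in the product `C=C[C:6]1=[N:8][O:2][CH2:5][C@@:3]1(Cl)C=O`. C3 carries the chlorine and the aldehyde group, while C5 is a terminal methylene carbon. C6 carries a vinyl group.

The forecaster reasoned that the aldehyde group and the chlorine make the alkene poor in electrons, and that the vinyl group extends the conjugation of the other molecule. It reasoned that the filled orbital of the nitrile oxide and the empty orbital of the alkene would carry the interaction, so that the barrier should lie below that of an unactivated alkene. On the geometry, the forecaster argued that C6 has to approach the carbon bearing two substituents, so that this contact should stay the longer one. The oxygen was expected to reach the open methylene end more easily. Both distances were expected to remain well above single-bond values, and the forecaster concluded that the transition state would be early for a ring closure that it thought to be exothermic.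

The geometry comes before the energies. The reacting atoms form a ring of five atoms at the saddle point, which carries a single imaginary frequency of 441i cm-1. The optimised structure has C6-C3 at 2.22 Å at the transition state, and the forecast of 2.30 Å for C6-C3 was 0.08 Å too long, which counts as a hit. For reference, the same contact ends as C6-C3 at 1.52 Å at the product end of the path. The second contact appears as O2-C5 at 2.10 Å at the transition state. On this distance, the forecast of 2.22 Å for O2-C5 was 0.12 Å too long, which counts as a hit. For reference again, the optimised product has O2-C5 at 1.44 Å at the product end of the path.

How far the bonding has moved needs a definition: by bond order is meant the Wiberg bond order in the IAO basis, by charge the IAO charge, at B3LYP-D3(BJ)/def2-SVP. The analysis yields a bond order of 0.28 for C6-C3 at the transition state and a bond order of 0.33 for O2-C5. Expressed as progress, on average the two forming bonds stand at 32% of their change in bond order. The course of the path is described in two statements: along the path the bonds change in one stage, and along the path O2-C5 and C6-C3 change together. Regarding the position of the saddle point, the blind forecast that the transition state would be early holds: the saddle point is early.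

The orbital energies of the separate molecules are also available, and the gap from the HOMO of partner A to the LUMO of partner B at B3LYP-D3(BJ)/def2-SVP, 4.5 eV, is smaller than the gap from the HOMO of partner B to the LUMO of partner A at B3LYP-D3(BJ)/def2-SVP, 6.0 eV. The flow of charge is given as well: partner A has given up 0.06 e of charge at the transition state.

For the energies a convention is required: barriers are counted from the complex of the two partners; unless something else is named they are given in enthalpy, in the gas phase, at M06-2X/def2-TZVP//B3LYP-D3(BJ)/def2-SVP. A decomposition is available at the level of the geometry, where the 21.8 kcal/mol of electronic energy to distort partner A, the 6.3 kcal/mol of electronic energy to distort partner B and the electronic interaction energy of -20.4 kcal/mol between them add up to the barrier of 7.7 kcal/mol in electronic energy above the separated molecules at B3LYP-D3(BJ)/def2-SVP in the gas phase. The continuum models of acetonitrile and toluene were tested too; as one example, going from the gas phase to the SMD (solvation model based on density) continuum model of acetonitrile at B3LYP-D3(BJ)/def2-SVP, in electronic energy, moves the barrier, counted from the separated molecules, by 0.6 kcal/mol, which counts as about the same. The ring closure is computed with a reaction energy of -30.1 kcal/mol in enthalpy between the minima at the two ends of the path at M06-2X/def2-TZVP//B3LYP-D3(BJ)/def2-SVP in the gas phase. Other functionals on the same geometries were tried, among them one giving a 19.4 kcal/mol barrier in enthalpy above the complex of the two partners at ωB97X-D/def2-TZVP//B3LYP-D3(BJ)/def2-SVP in the gas phase. The reference treatment arrives at a 20.2 kcal/mol barrier in enthalpy above the complex of the two partners at M06-2X/def2-TZVP//B3LYP-D3(BJ)/def2-SVP in the gas phase. The blind forecast of 12.0 kcal/mol for the barrier in enthalpy above the complex of the two partners at M06-2X/def2-TZVP//B3LYP-D3(BJ)/def2-SVP in the gas phase was 8.2 kcal/mol too low.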